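Notes to self on what "the barrier" means for this cycloaddition. Start from the drawing: `Cl[C:4]([CH:9]=[CH2:7])=[CH2:2].O=C1CC[CH:3]=[C:6]1Br>>O=C1CC[C@@H:3]2[CH2:7][CH:9]=[C:4](Cl)[CH2:2][C@:6]12Br`. The diene `[CH2:7]=[CH:9][C:4](=[CH2:2])Cl` carries chlorine on C4, an inner carbon, and its two methylene ends are C2 and C7. The other partner, `O=C1CC[CH:3]=[C:6]1Br`, is a five-membered ring ketone. Its ring double bond is C3-C6, bromine sits on C6, and C6 is also the carbon next to the carbonyl group. C7-C3 forms and C2-C6 forms. C9-C4 rises to a double bond, and C7-C9, C4-C2 and C3-C6 each drop to a single bond. At the saddle point the reacting atoms make a ring of six, endo.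

The forecaster reasoned that the ketone should help the ring double bond to react. It thought that the bromine on C6 and the quaternary carbon made there would push the barrier up. It reasoned that the chlorine might take some reactivity from the diene, and that the diene would have to reach its cisoid shape. For the reaction energy the forecaster expected a clearly negative value from trading two pi bonds for two sigma bonds, and it expected the fused ring and the quaternary carbon to trim the gain.

Convention for what comes next: unless something else is named, an energy here is an electronic energy at ωB97M-V/def2-TZVP on geometries from B3LYP-D3(BJ)/def2-SVP in the gas phase, and a barrier is counted from the separated molecules. With that fixed, the saddle point stands for a barrier of 19.8 kcal/mol in electronic energy above the separated molecules at ωB97M-V/def2-TZVP//B3LYP-D3(BJ)/def2-SVP in the gas phase. On the height of the climb, the blind forecast of 18.5 kcal/mol for the barrier in electronic energy above the separated molecules at ωB97M-V/def2-TZVP//B3LYP-D3(BJ)/def2-SVP in the gas phase was 1.3 kcal/mol too low, which counts as a hit. For the whole step the calculation has a reaction energy in electronic energy between the separate, relaxed molecules of the two sides at ωB97M-V/def2-TZVP//B3LYP-D3(BJ)/def2-SVP in the gas phase that comes to -45.0 kcal/mol. The blind forecast of -34.0 kcal/mol for the reaction energy in electronic energy between the separate, relaxed molecules of the two sides at ωB97M-V/def2-TZVP//B3LYP-D3(BJ)/def2-SVP in the gas phase was 11.0 kcal/mol too high.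

Now the same saddle point in other kinds of energy. Zero-point energy included, I get a barrier of 21.5 kcal/mol in electronic energy with zero-point energy above the separated molecules at ωB97M-V/def2-TZVP//B3LYP-D3(BJ)/def2-SVP in the gas phase. The enthalpy version is a barrier of 20.8 kcal/mol in enthalpy above the separated molecules at ωB97M-V/def2-TZVP//B3LYP-D3(BJ)/def2-SVP in the gas phase. Then comes a barrier of 35.4 kcal/mol in free energy (harmonic, 1 atm) above the separated molecules at ωB97M-V/def2-TZVP//B3LYP-D3(BJ)/def2-SVP in the gas phase. Treating the low modes differently leaves a barrier of 35.8 kcal/mol in free energy (low modes after Grimme, 1 atm) above the separated molecules at ωB97M-V/def2-TZVP//B3LYP-D3(BJ)/def2-SVP in the gas phase. The standard state of a free energy for dissolved species is a concentration of one mole per litre, where the gas convention uses a pressure of one atmosphere. In that standard state the computed value is a barrier of 34.0 kcal/mol in free energy (low modes after Grimme, 1 M) above the separated molecules at ωB97M-V/def2-TZVP//B3LYP-D3(BJ)/def2-SVP in the gas phase.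

Last, the starting point of the count. The two partners can form a complex, and from there the calculation finds a barrier of 24.6 kcal/mol in electronic energy above the complex of the two partners at ωB97M-V/def2-TZVP//B3LYP-D3(BJ)/def2-SVP in the gas phase.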